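The bonds to be made in `[CH:3]#[N+:2][NH-:8].Fc1c(F)c(F)c([C:4]#[CH:6])c(F)c1F>>Fc1c(F)c(F)c(-[c:4]2[cH:3][n:2][nH:8][cH:6]2)c(F)c1F` are C3-C4 and N8-C6, and no bond is drawn as breaking outright. Read the drawing atom by atom. In `[CH:3]#[N+:2][NH-:8]` a chain runs from the terminal carbon C3 through N2 to N8, with a formal positive charge on N2 and a formal negative charge on N8. In `Fc1c(F)c(F)c([C:4]#[CH:6])c(F)c1F` the triple bond joins C4, which carries the aryl ring, to the terminal carbon C6, which carries a hydrogen. The two ends of the chain bind to the two carbons of that triple bond: C3 to C4, and N8 to C6. The product `Fc1c(F)c(F)c(-[c:4]2[cH:3][n:2][nH:8][cH:6]2)c(F)c1F` holds a ring of five atoms, C4, C3, N2, N8 and C6, with the aryl ring on C4 and the hydrogen still on N8.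

The second reaction keeps `[CH:3]#[N+:2][NH-:8]` and takes `Fc1cccc([C:4]#[CH:6])c1` as its partner. The pentafluorophenyl group, with five fluorine atoms, gives way to the 3-fluorophenyl group, with one. Nothing else in the two reactions differs. The group is attached directly to C4, an atom that gains a bond in C3-C4. C6, the carbon that takes up N8-C6, is the neighbour of C4. What does this exchange do to the barrier? Does the group at C4 alter how far C3-C4 has come at the transition state, and does N8-C6, at the neighbouring carbon, keep pace with it? Where does each reaction end?

For the energies, the level is ωB97M-V/def2-TZVP//B3LYP-D3(BJ)/def2-SVP in the gas phase, the energies are given in electronic energy and a barrier is counted from the separated molecules, unless something else is named. For the exchange on C4, from the pentafluorophenyl member to the 3-fluorophenyl member the barrier in electronic energy above the separated molecules at ωB97M-V/def2-TZVP//B3LYP-D3(BJ)/def2-SVP in the gas phase goes up by 1.5 kcal/mol, from 8.0 kcal/mol to 9.5 kcal/mol.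

Now the two transition states. For their description, bond orders are Wiberg bond orders in the IAO basis, at B3LYP-D3(BJ)/def2-SVP. On the position along the path, the transition state is early in both members. The group is attached at C4, and the forming bond that ends there is C3-C4. Its partner in the ring is N8-C6. Which of the two has come further with the pentafluorophenyl group in place? In the calculation, at the transition state of the pentafluorophenyl member, N8-C6 and C3-C4 are about equally far along. And with the 3-fluorophenyl group on C4? At the transition state of the 3-fluorophenyl member, C3-C4 and N8-C6 are about equally far along. How do the two members stand when they are set side by side, bond by bond? The two members are about the same in the mean share of their change in bond order that the two forming bonds have made, the share of its change in bond order that C3-C4 has made, the share of its change in bond order that N8-C6 has made and the synchronicity, all at the transition state.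

Then come the ends of the two reactions, where the ring of five atoms is complete. For the finished rings, the reaction energy in electronic energy between the separate, relaxed molecules of the two sides at ωB97M-V/def2-TZVP//B3LYP-D3(BJ)/def2-SVP in the gas phase for the pentafluorophenyl member, -113.3 kcal/mol, is lower than that for the 3-fluorophenyl member, -110.9 kcal/mol. One other reading of the two barriers remains: the barrier in electronic energy above the separated molecules at B3LYP-D3(BJ)/def2-SVP in the gas phase for the pentafluorophenyl member, 5.2 kcal/mol, is lower than that for the 3-fluorophenyl member, 6.9 kcal/mol.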